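We put the structure on the board: `N(C(c1c[n:8][n:1](-[c:2]2[cH:6]ccc3[c:7]2[cH:9]cc(=O)[nH]3)[c:4]1[CH2:3]CCC)=O)/C(=N\[H])N`. We start at the guanidine end, step from it onto the amide carbonyl, and cross from that carbonyl carbon to a carbon of the pyrazole ring. From there we go round the ring through C4, which holds a butyl chain, and arrive at N1. N1 reaches out to C2, a carbon of the benzene ring of a quinolinone, whose other ring is a lactam with its carbonyl and its nitrogen-hydrogen pointing away from us. A neural network potential named OrbMol v2 yielded energies and geometries. We circle N1-C2 on the board as the moving part. No bond forms or breaks: this is a turn about the bond that joins two aromatic rings, through the plane. Now we write down the neighbours on each side. Around N1-C2, C7 belongs to a fused ring, C6 bears a hydrogen, C4 bears a methylene carbon and N8 is bare. In the flat form C4 lines up with C6, and N8 with C7.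

Those pairings set the problem, and the drawing leaves several matters open. How far from a common plane do the rings rest at each end? Which contact tightens most as the rings pass, C4 against C6 or N8 against C7? Does the bond N1-C2 stretch, or does the angle at C2 give way? What does the passage cost, and do the two ends lie level?

We take the torsion first. The twist about N1-C2 is about 70° in the form it leaves, 4° at the saddle point and about 70° in the form it reaches. The torsion angle C4-N1-C2-C7 measures -176° at the saddle. Next we turn to the contacts on each edge of the quinolinone. At the transition state, where C4 meets C6, H3···H6 is down to 1.83 Å. At the saddle point, where N8 meets C7, N8···H9 is down to 2.06 Å. We then check the skeleton at the hinge. The angle N1-C2-C6 reads 118° at the transition state, against 119° in the form it leaves and 119° in the form it reaches. In the form it leaves N1-C2 is 1.43 Å, at the transition state 1.44 Å, in the form it reaches 1.43 Å. With the geometry written down, we note where these numbers come from. The potential was trained to match ωB97M-V/def2-TZVPD. We move across to the energy column of the board. The scale is gas-phase electronic energy, from the first minimum. The turn climbs over a barrier of 13.1 kcal/mol. The path started from one initial conformer. The end lies at 0.5 kcal/mol against the start, which counts as level. Only this passage was computed, not the one that brings C4 past C7.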